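`CO/[CH:7]=[CH:8]\[CH:3]=[CH2:2].C[C:6]#[C:1]C#N`

On the diene side a methoxy group sits on C7, at one end of a chain of four carbons, and the other end, C2, is an unsubstituted methylene; on the alkyne side a methyl group sits on C6 and a cyano group on C1, as drawn in `CO/[CH:7]=[CH:8]\[CH:3]=[CH2:2].C[C:6]#[C:1]C#N>>CO[C@H:7]1[CH:8]=[CH:3][CH2:2][C:6](C)=[C:1]1C#N`. As drawn, from left to right, this step is a Diels-Alder reaction with an alkyne as the dienophile. The diene is a methoxy-substituted butadiene, with double bonds C8-C7 and C2-C3 joined through the single bond C3-C8. The double bond C8-C7 is drawn with the methoxy group and C3 on the same side. The other partner is a nitrile whose triple bond C6-C1 stands between the methyl group and the cyano group, and neither alkyne carbon carries a hydrogen. The product is one molecule, a six-membered carbon ring made of C7, C8, C3, C2, C6 and C1. C2-C6 is a new bond, and C7-C1 is a new bond. C8-C7 drops to a single bond, and C2-C3 drops to a single bond. C3-C8 rises to a double bond. C6-C1, triple in the alkyne, is a double bond in the ring. C2 is a methylene between C3 and C6. C7 carries the methoxy group and a hydrogen, and is drawn as a stereocentre of one configuration. A reaction energy is the difference between the separate, relaxed molecules of the two sides; the two levels differ in how the energy is computed, not in the structures: the geometries are those of B3LYP-D3(BJ)/def2-SVP; all energies are electronic energies in the gas phase. From B3LYP-D3(BJ)/def2-SVP to B3LYP-D3(BJ)/def2-TZVP this step's reaction energy goes from -57.0 kcal/mol to -51.3 kcal/mol; that is a shift of +5.7 kcal/mol. In this class, with 393 steps counted, shifts run from +5.3 kcal/mol to +9.3 kcal/mol in eight cases of ten, with a median of +7.1 kcal/mol; this step, one of those counted, lies inside that span. As to a further step of the class, its reaction energy at B3LYP-D3(BJ)/def2-SVP plus 7.1 kcal/mol stands for the one at B3LYP-D3(BJ)/def2-TZVP, give or take 2.2 kcal/mol, as far as that span reaches from the median; it is the shift's spread that the margin measures: how near either level comes to the true value is another matter. This step by the rule: -57.0 kcal/mol plus 7.1 kcal/mol comes to -49.9 kcal/mol; the value computed at B3LYP-D3(BJ)/def2-TZVP is -51.3 kcal/mol, 1.4 kcal/mol away, inside the margin; the rule aside, 5.7 kcal/mol separates the value at B3LYP-D3(BJ)/def2-SVP from the value at B3LYP-D3(BJ)/def2-TZVP.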